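`CC[C:8](CC#N)([CH2:2]C)[Se@:1](C)=[O:9]`

I start with the ring in which the bonds change: at the saddle point the reacting atoms form a ring of five atoms, Se1, O9, H2, C2 and C8. The step that holds this ring is `CC[C:8](CC#N)([CH2:2]C)[Se@:1](C)=[O:9]>>CC/[C:8](CC#N)=[CH:2]\C.C[Se:1][OH:9]`.

I walk round it. Se1 carries O9 and a methyl group, and it is bonded to C8. C8 has no hydrogen. It carries an ethyl group, the arm with the cyano group, and C2. C2 has a methyl group and holds H2. Now the changes. H2-O9 forms. H2-C2 breaks. C8-Se1 breaks. C2-C8 rises to a double bond. Se1-O9 drops to a single bond. So one bond forms and two break. The cyano group stands outside the ring.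

The step drawn here, read from left to right, is a selenoxide syn elimination.

The saddle point and the minima on both sides were optimised at B3LYP-D3(BJ)/def2-SVP in the gas phase. Every other level is a single point on those geometries. How high is the barrier at each level? How far does each level stand from the geometry's own? What do the two sides come to? What follows is electronic energy at B3LYP-D3(BJ)/def2-SVP in the gas phase, with each barrier counted from the reactant at its lowest located minimum, wherever nothing else is named.

I take the shifts now and the barriers after them. I begin with the same functional name and the same basis set, with the correction term left off. With B3LYP-D3(BJ)/def2-SVP as the reference, B3LYP/def2-SVP//B3LYP-D3(BJ)/def2-SVP gives a barrier, counted from the reactant at its lowest located minimum, that is 1.2 kcal/mol lower, in electronic energy in the gas phase. Now I keep the functional and change the basis set. With B3LYP-D3(BJ)/def2-SVP as the reference, B3LYP-D3(BJ)/6-31G(d)//B3LYP-D3(BJ)/def2-SVP gives a barrier, counted from the reactant at its lowest located minimum, that is 2.5 kcal/mol higher, in electronic energy in the gas phase. Next comes another functional on the original basis set. With B3LYP-D3(BJ)/def2-SVP as the reference, PBE0-D3(BJ)/def2-SVP//B3LYP-D3(BJ)/def2-SVP gives a barrier, counted from the reactant at its lowest located minimum, that is 2.1 kcal/mol higher, in electronic energy in the gas phase. One more functional, and the basis set stays. With B3LYP-D3(BJ)/def2-SVP as the reference, ωB97X-D/def2-SVP//B3LYP-D3(BJ)/def2-SVP gives a barrier, counted from the reactant at its lowest located minimum, that is 5.5 kcal/mol higher, in electronic energy in the gas phase. The last level differs in functional and in basis set. With B3LYP-D3(BJ)/def2-SVP as the reference, M06-2X/def2-TZVP//B3LYP-D3(BJ)/def2-SVP gives a barrier, counted from the reactant at its lowest located minimum, that is 7.2 kcal/mol higher, in electronic energy in the gas phase.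

Now the barriers themselves, in the same order. My starting value is a barrier that comes to 18.8 kcal/mol above the reactant at its lowest located minimum, in electronic energy at B3LYP-D3(BJ)/def2-SVP in the gas phase. With the correction term left off I write down a barrier that comes to 17.6 kcal/mol above the reactant at its lowest located minimum, in electronic energy at B3LYP/def2-SVP//B3LYP-D3(BJ)/def2-SVP in the gas phase. The changed basis set brings a barrier that comes to 21.3 kcal/mol above the reactant at its lowest located minimum, in electronic energy at B3LYP-D3(BJ)/6-31G(d)//B3LYP-D3(BJ)/def2-SVP in the gas phase. The next functional brings a barrier that comes to 20.9 kcal/mol above the reactant at its lowest located minimum, in electronic energy at PBE0-D3(BJ)/def2-SVP//B3LYP-D3(BJ)/def2-SVP in the gas phase. Then I note a barrier that comes to 24.3 kcal/mol above the reactant at its lowest located minimum, in electronic energy at ωB97X-D/def2-SVP//B3LYP-D3(BJ)/def2-SVP in the gas phase. The final entry is a barrier that comes to 26.0 kcal/mol above the reactant at its lowest located minimum, in electronic energy at M06-2X/def2-TZVP//B3LYP-D3(BJ)/def2-SVP in the gas phase.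

Now the two sides: `CCC(CC)(CC#N)[Se@](C)=O` on the left, `C/C=C(\CC)CC#N` and `C[Se]O` on the right. I begin with a reaction energy of 2.7 kcal/mol between the separate, relaxed molecules of the two sides, in electronic energy at B3LYP-D3(BJ)/def2-SVP in the gas phase and a reaction energy of -8.9 kcal/mol between the separate, relaxed molecules of the two sides, in electronic energy at B3LYP/def2-SVP//B3LYP-D3(BJ)/def2-SVP in the gas phase. In the same order I then have a reaction energy of 5.5 kcal/mol between the separate, relaxed molecules of the two sides, in electronic energy at B3LYP-D3(BJ)/6-31G(d)//B3LYP-D3(BJ)/def2-SVP in the gas phase and a reaction energy of 5.9 kcal/mol between the separate, relaxed molecules of the two sides, in electronic energy at PBE0-D3(BJ)/def2-SVP//B3LYP-D3(BJ)/def2-SVP in the gas phase. The remaining two are a reaction energy of 1.8 kcal/mol between the separate, relaxed molecules of the two sides, in electronic energy at ωB97X-D/def2-SVP//B3LYP-D3(BJ)/def2-SVP in the gas phase and a reaction energy of 0.5 kcal/mol between the separate, relaxed molecules of the two sides, in electronic energy at M06-2X/def2-TZVP//B3LYP-D3(BJ)/def2-SVP in the gas phase.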